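The question is which bonds change in the step `CC(C)(C)O[C:5](=[CH2:8])[CH2:6][Se@@:1](C)=[O:3]>>CC(C)(C)O[C:5]([CH2:8][O:3][Se:1]C)=[CH2:6]`, and where this step stands in its class.

C5 carries a tert-butoxy group through its ether oxygen and stands between two methylene carbons: C8, a terminal methylene joined to C5 by a double bond, and C6, which links C5 to Se1. Se1 carries a methyl group and O3, drawn with a selenium-oxygen double bond, and it is a stereocentre as drawn.

The step drawn here, read from left to right, is a [2,3]-sigmatropic rearrangement of an allylic sulfoxide or selenoxide (the Mislow-Evans type).

The reactant is a tert-butyl enol ether with the selenoxide group on its allylic carbon C6. The product is also a tert-butyl enol ether, with C6 as its terminal methylene and C8 as the methylene that bears O3. In the product, O3 links C8 to Se1, and Se1 has two neighbours, O3 and its methyl group.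

On the product side, C8-O3 is the new bond, and C6-Se1 is gone. Se1-O3 drops to a single bond, C5-C6 rises to a double bond, and C8-C5 drops to a single bond. Se1, O3, C8, C5 and C6 form a ring of five atoms at the transition state.

All energies are electronic energies in the gas phase; both levels are run on one set of geometries, from B3LYP-D3(BJ)/def2-SVP; reaction energies are differences between the reactant and the product, each at its lowest located minimum.

The reaction energy of this step is -14.0 kcal/mol at M06-2X/def2-TZVP, -12.8 kcal/mol at ωB97M-V/def2-TZVP: the reaction energy shifts by +1.2 kcal/mol.

For this class (139 counted steps), shifts run from 0.0 kcal/mol to +2.2 kcal/mol in eight cases of ten, with a median of +1.4 kcal/mol; this step, one of those counted, lies inside that span.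

With a further step of this class in hand, add 1.4 kcal/mol to the value at M06-2X/def2-TZVP, and the result estimates its reaction energy at ωB97M-V/def2-TZVP; the margin is 1.4 kcal/mol, as far as that span reaches from the median; that margin is on the change of level alone.

On this step: -14.0 kcal/mol plus 1.4 kcal/mol gives -12.6 kcal/mol; the calculation at ωB97M-V/def2-TZVP has -12.8 kcal/mol, 0.2 kcal/mol away, inside the margin.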